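`C[C@H:7]1[CH:3]=[C:1](c2ccncc2)[CH2:6][S:5]1(=O)=O`

I look at what is drawn before anything else. C7 carries a methyl group and is bonded to S5. C6 is a bare methylene, also bonded to S5. S5 carries two oxygens. C1 carries a pyridine ring, and it is double-bonded to C3, which is the neighbour of C7. So the sulfur closes a ring across C7 and C6, with the double bond opposite it.

Here is the step as drawn: `C[C@H:7]1[CH:3]=[C:1](c2ccncc2)[CH2:6][S:5]1(=O)=O>>C/[CH:7]=[CH:3]/[C:1](c1ccncc1)=[CH2:6].O=[S:5]=O`

The step drawn here, read from left to right, is a cheletropic loss of sulfur dioxide from a 3-sulfolene to a diene.

I read the changes off the two sides. C7-S5 breaks. C6-S5 breaks. C7-C3 rises to a double bond. C1-C6 rises to a double bond. C3-C1 drops to a single bond.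

What should this cost? The forecaster reasoned that the methyl group on C7 would weaken C7-S5. It reasoned that the pyridine ring on C1 would delocalize developing charge or radical character at C1 and C6, though it was mistaken about C6, where such character spreads to C3 and not into the pyridine ring. Both groups should ease the climb relative to the bare parent ring.

And the balance of the step? The forecaster reasoned that the two lost carbon-sulfur bonds would be offset by the new diene, its conjugation with the pyridine ring and the very stable sulfur dioxide. The forecaster judged that this offset would fall short at the electronic level. The products should then lie above the reactant.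

Now I need numbers, and I fix the convention for them. Unless something else is named, an energy here is an electronic energy at ωB97M-V/def2-TZVP on geometries from B3LYP-D3(BJ)/def2-SVP in the gas phase, and a barrier is counted from the reactant at its lowest located minimum.

The calculation gives a barrier of 32.5 kcal/mol in electronic energy above the reactant at its lowest located minimum at ωB97M-V/def2-TZVP//B3LYP-D3(BJ)/def2-SVP in the gas phase.

The blind forecast of 32.0 kcal/mol for the barrier in electronic energy above the reactant at its lowest located minimum at ωB97M-V/def2-TZVP//B3LYP-D3(BJ)/def2-SVP in the gas phase was 0.5 kcal/mol too low, which counts as a hit.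

I walk through the kinds of energy one at a time. The next rung is a barrier of 30.3 kcal/mol in electronic energy with zero-point energy above the reactant at its lowest located minimum at ωB97M-V/def2-TZVP//B3LYP-D3(BJ)/def2-SVP in the gas phase. Above it I write a barrier of 30.7 kcal/mol in enthalpy above the reactant at its lowest located minimum at ωB97M-V/def2-TZVP//B3LYP-D3(BJ)/def2-SVP in the gas phase. Then comes a barrier of 29.6 kcal/mol in free energy (harmonic, 1 atm) above the reactant at its lowest located minimum at ωB97M-V/def2-TZVP//B3LYP-D3(BJ)/def2-SVP in the gas phase. The low modes get their own treatment in a barrier of 29.7 kcal/mol in free energy (low modes after Grimme, 1 atm) above the reactant at its lowest located minimum at ωB97M-V/def2-TZVP//B3LYP-D3(BJ)/def2-SVP in the gas phase.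

The standard state is left. A standard state says at which reference pressure or concentration a free energy counts each species; for dissolved species it is a fixed concentration in moles per litre, in place of a gas pressure. I switch to it and note a barrier of 29.6 kcal/mol in free energy (harmonic, 1 M) above the reactant at its lowest located minimum at ωB97M-V/def2-TZVP//B3LYP-D3(BJ)/def2-SVP in the gas phase. With both changes I note a barrier of 29.7 kcal/mol in free energy (low modes after Grimme, 1 M) above the reactant at its lowest located minimum at ωB97M-V/def2-TZVP//B3LYP-D3(BJ)/def2-SVP in the gas phase.

Where does the count start? The path has its own end point to count from. That zero yields a barrier of 32.5 kcal/mol in electronic energy above the minimum at the reactant end of the path at ωB97M-V/def2-TZVP//B3LYP-D3(BJ)/def2-SVP in the gas phase.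

Last, I ask where the step leads. The path ends with a 14.2 kcal/mol reaction energy in electronic energy between the minima at the two ends of the path at ωB97M-V/def2-TZVP//B3LYP-D3(BJ)/def2-SVP in the gas phase. The geometry level shows a 2.7 kcal/mol reaction energy in electronic energy between the minima at the two ends of the path at B3LYP-D3(BJ)/def2-SVP in the gas phase. Full separation brings a 17.7 kcal/mol reaction energy in electronic energy between the separate, relaxed molecules of the two sides at ωB97M-V/def2-TZVP//B3LYP-D3(BJ)/def2-SVP in the gas phase.

The blind forecast of 5.0 kcal/mol for the reaction energy in electronic energy between the separate, relaxed molecules of the two sides at ωB97M-V/def2-TZVP//B3LYP-D3(BJ)/def2-SVP in the gas phase was 12.7 kcal/mol too low.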